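The forecaster saw the drawn structures, the list of bonds that change, and the level and medium of the intended calculation; it saw no energy, no length and no bond order. The reaction is `C[CH:8]=[O:2].[H]/N=[CH:5]/[O:9]N>>[H]/N=[CH:5]/[O:2][CH:8](C)[O:9]N`. The reactants are the aldehyde `C[CH:8]=[O:2]` and its partner `[H]/N=[CH:5]/[O:9]N`, and the product side is one molecule, `[H]/N=[CH:5]/[O:2][CH:8](C)[O:9]N`. In the aldehyde, C8 bears a methyl group and is doubly bonded to O2. In the partner, C5 is doubly bonded to a nitrogen and singly bonded to O9, and O9 bears an amino group. Between the reactant picture and the product picture, C8-O9 forms, O2-C5 forms and C5-O9 breaks. The bond C8-O2, drawn double in the aldehyde, drops to a single bond in the product. The four reacting atoms O2, C5, O9 and C8 form a ring of four atoms at the transition state.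

The forecaster reasoned that a four-centre exchange of this kind should be geometrically and electronically unfavourable, and that the barrier should therefore be high. It thought that the groups would help only slightly. The forecaster argued that the imine nitrogen could stabilise positive charge developing at the imine carbon, and that the aminooxy oxygen should be a reasonable leaving group. The forecaster held that the aminooxy oxygen should be a better nucleophile toward the aldehyde carbon than the carbonyl oxygen would be toward the imine carbon. For the geometry, the forecaster pictured a tight rhombus, and it expected the new bond from the carbonyl oxygen to the imine carbon to be the shorter of the two forming bonds. The forecaster judged that bond making and bond breaking would be about equally advanced and that the two sides would be close in energy, so that the transition state should be central.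

Geometry comes next. The saddle point of the calculation shows C8-O9 at 1.65 Å and O2-C5 at 1.83 Å and C5-O9 at 1.68 Å at the transition state. On the two forming bonds: O2-C5 at the transition state, 1.83 Å, is longer than C8-O9, 1.65 Å. The forecaster's guess that O2-C5 would be the shorter of the two does not hold. For what follows, the charges are IAO charges and the bond orders are of Wiberg's kind, in the IAO basis, at B3LYP-D3(BJ)/def2-SVP on the data set's geometries. The calculation gives C8-O9 with a bond order of 0.60 at the transition state, O2-C5 with a bond order of 0.42 and C5-O9 with a bond order of 0.58. The former carbonyl bond appears as C8-O2 with a bond order of 1.23. On how far each has come: C8-O9 has made 62% of its change in bond order, and O2-C5 has made 40% of its change in bond order. For the breaking bond, C5-O9 has made 48% of its change in bond order. Over all three, the three forming and breaking bonds have made 50% of their change in bond order on average, and the calculation gives a synchronicity of 0.88 at the transition state. The charges on the ring atoms come out as 0.32 e on C8 at the transition state, -0.53 e on O2 and 0.25 e on C5. The fourth ring atom carries -0.21 e on O9.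

The remaining question is how high the saddle point stands. For the energies, the level is B3LYP-D3/TZVP in the gas phase and the energies are given in electronic energy, unless something else is named; a barrier is counted from the separate reactants, each as the data set optimised it on its own. The energies are the RGD1 data set's own, at B3LYP-D3/TZVP; the set assigned the saddle point to this reaction with a trained classifier and reports no path followed from it at a DFT level; bond orders and charges are ours, at B3LYP-D3(BJ)/def2-SVP on the data set's geometries. The calculation gives a barrier of 41.5 kcal/mol in electronic energy at B3LYP-D3/TZVP in the gas phase (above the separate reactants, each as the data set optimised it on its own). For the balance of the two sides it gives a reaction energy of -12.9 kcal/mol in electronic energy at B3LYP-D3/TZVP in the gas phase (between the molecules of the two sides, each as the data set optimised it on its own). At this level, the calculation puts the product further below the separate reactants than the forecaster's guess of two sides close in energy implied. For the back reaction it gives a reverse barrier of 54.4 kcal/mol in electronic energy at B3LYP-D3/TZVP in the gas phase (above the product as the data set optimised it on its own).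

The verdicts are taken item by item. On the height of the saddle point: the blind forecast of 38.0 kcal/mol for the barrier in electronic energy at B3LYP-D3/TZVP in the gas phase (above the separate reactants, each as the data set optimised it on its own) came out 3.5 kcal/mol too low. On the bond from the aminooxy oxygen to the aldehyde carbon: the blind forecast of 2.05 Å for C8-O9 at the transition state came out 0.40 Å too long. On the bond from the carbonyl oxygen to the imine carbon: the forecast of 1.90 Å for O2-C5 came out 0.07 Å too long, which counts as a hit. On the position of the saddle point: the blind forecast that the transition state would be central holds: the transition state is central.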